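Which bonds have to be made and which broken in `CC(C)(C)[C:2]#[N+:1][CH-:8]/[C:7](C)=[N:3]/C>>CC(C)(C)[c:2]1[n:3](C)[c:7](C)[cH:8][n:1]1`? The step drawn here, read from left to right, is a ring closure of a C-imidoyl nitrile ylide to an imidazole. You make one bond, C2-N3, and you break none. What does the left side hold? An open chain runs from C2 through N1, C8 and C7 to N3. C2 carries a tert-butyl group and a triple bond to N1, and N1 bears the formal positive charge. C8 carries one hydrogen and the formal negative charge. C7 carries a methyl group and a double bond to N3, and N3 carries a methyl group of its own. What does the right side hold? A neutral imidazole, a five-membered ring in which the new bond joins the two ends of that chain. Write the ring with alternating bonds, and what do you read? C8-C7 rises to a double bond, C7-N3 drops to a single bond, and C2-N1 goes from a triple to a double bond. C2 now has three neighbours: N1, N3 and the tert-butyl carbon. The zero of every barrier is the reactant at its lowest located minimum; the level is B3LYP-D3(BJ)/def2-SVP throughout, and the kind of energy is electronic; the structures are the gas-phase ones throughout, and a solvent model is laid on them in single-point calculations. This step's barrier stands at 1.1 kcal/mol in the gas phase and at 2.0 kcal/mol in a conductor-like polarizable continuum model of acetonitrile; that makes a shift of +0.9 kcal/mol. Looking at all 64 counted steps of this class, the barrier shifts by a median of +0.9 kcal/mol, in eight of ten steps by +0.4 kcal/mol to +1.3 kcal/mol; this step, itself counted, lies within that span. With a further step of the class in view, add 0.9 kcal/mol to the value in the gas phase, and the result estimates that step's barrier in the conductor-like model of acetonitrile; that estimate has a margin of 0.5 kcal/mol, the farthest that the span runs from its median; that margin is on the change of medium alone; with 0.5 kcal/mol of margin on 0.9 kcal/mol, eight cases of ten share the sign of the shift, while its size runs from +0.4 kcal/mol to +1.3 kcal/mol. Put to this step, the rule gives 1.1 kcal/mol plus 0.9 kcal/mol, or 2.0 kcal/mol: to the tenth the barrier computed in the conductor-like model of acetonitrile; with nothing added the gap would be 0.9 kcal/mol.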